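Exam question: how high is the barrier of the step below, and what does each way of quoting that barrier count?

In `CO[C:9]1=[N:5][C@H:7](c2ccco2)[CH2:4]1>>CO[C:9](/[N:5]=[CH:7]/c1ccco1)=[CH2:4]`, C9 carries a methoxy group and is joined to C4 and N5, while C7 carries a furan ring and one hydrogen and is joined to N5 and C4. C4 itself is a methylene group in the reactant. The reactant holds a four-membered ring. Going across the arrow, C4-C7 breaks, C4-C9 rises to a double bond, N5-C7 rises to a double bond, and C9-N5 drops to a single bond. As drawn, from left to right, this step is a four-electron ring opening of a 1-azetine. How high is the saddle point of this step? In which kind of energy is that height quoted, and from which zero is it counted?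

For a start, what follows is electronic energy at ωB97M-V/def2-TZVP on geometries from B3LYP-D3(BJ)/def2-SVP in the gas phase wherever nothing else is named, with each barrier counted from the reactant at its lowest located minimum. On that footing the step faces a 33.5 kcal/mol barrier in electronic energy above the reactant at its lowest located minimum at ωB97M-V/def2-TZVP//B3LYP-D3(BJ)/def2-SVP in the gas phase.

What happens to that figure as terms join the bare electronic energy? With zero-point energy the step has a 31.7 kcal/mol barrier in electronic energy with zero-point energy above the reactant at its lowest located minimum at ωB97M-V/def2-TZVP//B3LYP-D3(BJ)/def2-SVP in the gas phase. In enthalpy it has a 31.7 kcal/mol barrier in enthalpy above the reactant at its lowest located minimum at ωB97M-V/def2-TZVP//B3LYP-D3(BJ)/def2-SVP in the gas phase. In free energy it has a 32.1 kcal/mol barrier in free energy (harmonic, 1 atm) above the reactant at its lowest located minimum at ωB97M-V/def2-TZVP//B3LYP-D3(BJ)/def2-SVP in the gas phase. Read as a shift, going from electronic energy to free energy (harmonic, 1 atm) at B3LYP-D3(BJ)/def2-SVP in the gas phase lowers the barrier, counted from the reactant at its lowest located minimum, by 1.4 kcal/mol. The treatment of low modes after Grimme gives each vibration an entropy between that of a harmonic oscillator and that of a free rotor, nearer the rotor the softer the vibration, while zero-point energy and enthalpy stay harmonic. With that treatment the step has a 31.8 kcal/mol barrier in free energy (low modes after Grimme, 1 atm) above the reactant at its lowest located minimum at ωB97M-V/def2-TZVP//B3LYP-D3(BJ)/def2-SVP in the gas phase. The standard state is the next term to vary. On the molar standard state, the harmonic free energy gives a 32.1 kcal/mol barrier in free energy (harmonic, 1 M) above the reactant at its lowest located minimum at ωB97M-V/def2-TZVP//B3LYP-D3(BJ)/def2-SVP in the gas phase. The low-mode free energy on the same state gives a 31.8 kcal/mol barrier in free energy (low modes after Grimme, 1 M) above the reactant at its lowest located minimum at ωB97M-V/def2-TZVP//B3LYP-D3(BJ)/def2-SVP in the gas phase.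

From where is the barrier counted? One molecule enters the step, so the reactant has no separated partners and no complex to choose between. The minimum at the reactant end of the path is a starting point of its own, and the step has a 33.5 kcal/mol barrier in electronic energy above the minimum at the reactant end of the path at ωB97M-V/def2-TZVP//B3LYP-D3(BJ)/def2-SVP in the gas phase from there.

Where does the step lead? The path ends with a reaction energy of -2.4 kcal/mol in electronic energy between the minima at the two ends of the path at B3LYP-D3(BJ)/def2-SVP in the gas phase. The step also has a reaction energy of 5.3 kcal/mol in electronic energy between the minima at the two ends of the path at ωB97M-V/def2-TZVP//B3LYP-D3(BJ)/def2-SVP in the gas phase.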